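Start with what sits on the reacting atoms. The nitrone `C=C/[CH:3]=[N+:4](/C)[O-:6]` has a vinyl group on C3, a methyl group on N4, and O6 as its negatively charged end. The alkene partner, here in its difluoromethyl form, is `C[C:7](C)=[CH:5]C(F)F`: C7 bears two methyl groups and no hydrogen, and C5 bears one hydrogen and the group that changes from member to member. The reaction as drawn for that member is `C=C/[CH:3]=[N+:4](/C)[O-:6].C[C:7](C)=[CH:5]C(F)F>>C=C[C@@H:3]1[N:4](C)[O:6][C:7](C)(C)[C@H:5]1C(F)F`.

Two bonds form, C3-C5 and O6-C7. C3-N4 drops to a single bond, and C5-C7 drops to a single bond. What comes out is a ring of five atoms, C3, N4, O6, C7 and C5, with the vinyl group still on C3, the methyl group still on N4 and the pair of methyl groups still on C7. The nitrone stays the same in all four members, and so does the pair of methyl groups.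

The group on C5 is what changes, and it sits right on a reacting atom. The other three partners are the nitro alkene `C[C:7](C)=[CH:5][N+](=O)[O-]`, the trifluoroacetyl alkene `C[C:7](C)=[CH:5]C(=O)C(F)(F)F` and the trifluoromethoxy alkene `C[C:7](C)=[CH:5]OC(F)(F)F`. Sorted by the atom that touches C5, the difluoromethyl and trifluoroacetyl groups join through carbon, the nitro group through nitrogen and the trifluoromethoxy group through oxygen. Sorted another way, the nitro and trifluoroacetyl groups each have an oxygen double-bonded to the atom on C5, and the other two groups have none. Three of the four groups carry fluorine; the nitro group carries none.

What would one guess from these drawings alone? The forecaster reasoned that the nitrone would donate electrons into the empty orbital of the alkene. A group on C5 that pulls electrons and takes them up through conjugation should then give the lowest barrier. The forecaster reasoned that the nitro group would pull hardest and would come lowest. The forecaster judged that the trifluoroacetyl group would come next. A carbonyl with a trifluoromethyl group on it should be a strong acceptor, and it should still pull somewhat less than the nitro group. The difluoromethyl group should pull through single bonds alone, and the forecaster reasoned that its barrier would sit higher again. The forecaster expected that the trifluoromethoxy group would have the highest barrier of the four. Its oxygen lone pair should push electrons into the alkene, and that push would oppose the donation from the nitrone.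

From here on, the setting, unless another is named: electronic energy, ωB97M-V/def2-TZVP//B3LYP-D3(BJ)/def2-SVP, the gas phase, with a barrier measured from the separated molecules.

Now the barriers. The blind forecast that the barriers would rise in the order the nitro member, the trifluoroacetyl member, the difluoromethyl member and the trifluoromethoxy member does not hold: in rising order of the barrier in electronic energy above the separated molecules at ωB97M-V/def2-TZVP//B3LYP-D3(BJ)/def2-SVP in the gas phase: the trifluoroacetyl member, 5.2 kcal/mol; the nitro member, 8.7 kcal/mol; the difluoromethyl member, 12.4 kcal/mol; the trifluoromethoxy member, 15.4 kcal/mol. The spread comes to a range of 10.2 kcal/mol between the lowest and the highest value of the barrier in electronic energy above the separated molecules at ωB97M-V/def2-TZVP//B3LYP-D3(BJ)/def2-SVP in the gas phase in the series.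

With the barriers in hand, I turn to the reaction energies. In rising order of the reaction energy in electronic energy between the separate, relaxed molecules of the two sides at ωB97M-V/def2-TZVP//B3LYP-D3(BJ)/def2-SVP in the gas phase: the difluoromethyl member, -34.5 kcal/mol, and the nitro member, -33.6 kcal/mol, and the trifluoromethoxy member, -33.6 kcal/mol, about the same; the trifluoroacetyl member, -25.8 kcal/mol.

The next thing to check is the pair of new bonds at the transition state, starting with the carbon-carbon one. In rising order of the length of C3-C5 at the transition state: the trifluoromethoxy member, 2.13 Å; the difluoromethyl member, 2.17 Å, and the nitro member, 2.20 Å, about the same; the trifluoroacetyl member, 2.35 Å. Does this distance go with the barrier?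

Among the four members, in every pair that differs in both, the lower barrier in electronic energy above the separated molecules at ωB97M-V/def2-TZVP//B3LYP-D3(BJ)/def2-SVP in the gas phase goes with the longer C3-C5 distance at the transition state; in one further pair the barrier differs though that distance does not.

Now O6-C7. In rising order of the length of O6-C7 at the transition state: the trifluoroacetyl member, 1.69 Å; the nitro member, 1.86 Å; the difluoromethyl member, 2.01 Å; the trifluoromethoxy member, 2.06 Å. And does this second distance go with the barrier?

Among the four members, the O6-C7 distance at the transition state grows with the barrier in electronic energy above the separated molecules at ωB97M-V/def2-TZVP//B3LYP-D3(BJ)/def2-SVP in the gas phase.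

One note before the next numbers: the bond orders are of Wiberg's kind, in the IAO basis, at B3LYP-D3(BJ)/def2-SVP. How far has each new bond come at the transition state? In rising order of the share of its change in bond order that C3-C5 has made at the transition state: the trifluoroacetyl member, 29%; the nitro member, 38%, and the difluoromethyl member, 42%, and the trifluoromethoxy member, 43%, about the same. In rising order of the share of its change in bond order that O6-C7 has made at the transition state: the trifluoromethoxy member, 40%, and the difluoromethyl member, 43%, about the same; the nitro member, 55%; the trifluoroacetyl member, 69%.

Three members can be read on their own. At the transition state of the trifluoroacetyl member, O6-C7 is further along than C3-C5. At the transition state of the difluoromethyl member, O6-C7 and C3-C5 are about equally far along. C3-C5 and O6-C7 are about equally far along at the transition state of the trifluoromethoxy member.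

One last reading covers the whole series. The transition state is central in all four members.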